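The job in `CO[C+]([CH:6]=[CH2:2])/[CH:8]=[CH:4]/Cl>>COC1=[CH:8][C@@H:4](Cl)[CH2:2][CH+:6]1`: C2-C4 has to be made, and it is the one new bond in the drawing. C2-C6 drops to a single bond, and C8-C4 drops to a single bond.

Reading the left side: the cationic carbon carries the methoxy group and two arms. One arm is the vinyl group, with C6 joined to the terminal C2. The other arm is C8 joined to C4, and C4 holds the chlorine. Counting along the chain from C2: C6, the methoxy-bearing carbon, C8, C4. So C2 and C4 are the two tips of the chain, and joining them closes a ring.

Reading the right side: `COC1=[CH:8][C@@H:4](Cl)[CH2:2][CH+:6]1` has a five-membered ring. Its atoms in order are the methoxy-bearing carbon, C8, C4, C2 and C6. The methoxy-bearing carbon is drawn double to C8, C4 keeps its chlorine and is a stereocentre, and C2 is a methylene. The formal positive charge, drawn on the methoxy-bearing carbon on the left, stands on C6 on the right.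

As drawn, from left to right, this step is a 4 pi electrocyclic ring closure of a pentadienyl cation.

Conventions for these notes: unless something else is named, an energy here is an electronic energy at B3LYP-D3(BJ)/def2-SVP in the gas phase, and a barrier is counted from the minimum at the reactant end of the path; by bond order is meant the Wiberg bond order in the IAO basis, by charge the IAO charge.

What I want from the path is the place of the saddle point, its height, and the progress of the bond change there. Starting from the reactant end, the pair to follow is C2 and C4.

For that pair, the calculation has it that at 23% of the stretch of the path in which the bonds change the electronic energy at B3LYP-D3(BJ)/def2-SVP in the gas phase is 14.5 kcal/mol above the minimum at the reactant end of the path, with C2-C4 at 2.42 Å (bond order 0.14).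

Where does the transition state lie? The transition state lies at 58% of the stretch of the path in which the bonds change.

How high is that saddle point? The calculation gives a barrier of 22.1 kcal/mol in electronic energy above the minimum at the reactant end of the path at B3LYP-D3(BJ)/def2-SVP in the gas phase. Beside it stands a barrier of 20.8 kcal/mol in electronic energy above the minimum at the reactant end of the path at ωB97M-V/def2-TZVP//B3LYP-D3(BJ)/def2-SVP in the gas phase.

How far has the bond change come at that saddle point? Judged by how far the bond change has come at the transition state, 49% (under 40% early, over 60% late), the transition state is central; the per cent of the stretch says where it lies on the way, which is another measure.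

The atoms to watch at the top are still C2 and C4.

Where does C2-C4 reach half of its change? C2-C4 reaches half of its change at 59% of the stretch of the path in which the bonds change.

The path runs in one stage.

Now C2-C4 again: at 97% of the stretch of the path in which the bonds change the electronic energy at B3LYP-D3(BJ)/def2-SVP in the gas phase is 11.6 kcal/mol above the minimum at the reactant end of the path, with C2-C4 at 1.57 Å (bond order 0.93).

The point at 97% of that stretch is not the path's end: its energy stands 3.4 kcal/mol above the minimum at the product end of the path.

The calculation gives a reaction energy in electronic energy between the minima at the two ends of the path at B3LYP-D3(BJ)/def2-SVP in the gas phase that comes to 8.2 kcal/mol.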